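`C[Si](C)(C)[N:4]=[N+:3]=[N-:6].COC[CH:5]=[CH2:2]`

Five atoms make up the ring in which the bonds change at the saddle point: N4, N3 and N6 of the azide, C5 and C2 of the alkene. The azide is `C[Si](C)(C)[N:4]=[N+:3]=[N-:6]`, with the trimethylsilyl group on N4 and N6 at the open end of the chain. The alkene is `COC[CH:5]=[CH2:2]`, where C5 carries the methoxymethyl group and C2 is the methylene end.

Which bonds must be made to reach `COC[C@H:5]1[N:4]([Si](C)(C)C)[N:3]=[N:6][CH2:2]1`? N4-C5 forms and N6-C2 forms. C5-C2 drops to a single bond, and so does N4-N3. The silyl group stays on N4, next to the carbon that bears the methoxymethyl group.

At which level were the structures found? The saddle point and the minima on both sides of it were optimised at B3LYP-D3(BJ)/def2-SVP in the gas phase. Every other level is a single point on those same geometries.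

How are the energies to be read? In what comes next, barriers are counted from the separated molecules; unless something else is named they are given in electronic energy, in the gas phase, at B3LYP-D3(BJ)/def2-SVP.

How high is the climb at the level of the geometries? The calculation gives a 16.5 kcal/mol barrier in electronic energy above the separated molecules at B3LYP-D3(BJ)/def2-SVP in the gas phase.

What does the same functional give with the other basis set? The calculation gives a 20.2 kcal/mol barrier in electronic energy above the separated molecules at B3LYP-D3(BJ)/def2-TZVP//B3LYP-D3(BJ)/def2-SVP in the gas phase.

And what does the second functional give with that basis set? Here the calculation gives a 23.9 kcal/mol barrier in electronic energy above the separated molecules at ωB97X-D/def2-TZVP//B3LYP-D3(BJ)/def2-SVP in the gas phase.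

What lies on the product side? At the level of the geometries the calculation gives a reaction energy of -26.0 kcal/mol in electronic energy between the separate, relaxed molecules of the two sides at B3LYP-D3(BJ)/def2-SVP in the gas phase. With the other basis set it gives a reaction energy of -18.0 kcal/mol in electronic energy between the separate, relaxed molecules of the two sides at B3LYP-D3(BJ)/def2-TZVP//B3LYP-D3(BJ)/def2-SVP in the gas phase. With the second functional it gives a reaction energy of -24.7 kcal/mol in electronic energy between the separate, relaxed molecules of the two sides at ωB97X-D/def2-TZVP//B3LYP-D3(BJ)/def2-SVP in the gas phase.

How much does the barrier move against the level of the geometries? By the calculation, going from B3LYP-D3(BJ)/def2-SVP to B3LYP-D3(BJ)/def2-TZVP//B3LYP-D3(BJ)/def2-SVP, in electronic energy in the gas phase, raises the barrier, counted from the separated molecules, by 3.7 kcal/mol. By the same count, going from B3LYP-D3(BJ)/def2-SVP to ωB97X-D/def2-TZVP//B3LYP-D3(BJ)/def2-SVP, in electronic energy in the gas phase, raises the barrier, counted from the separated molecules, by 7.4 kcal/mol.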